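`C[C@@:8]12C[C@H](C(=O)C(F)(F)F)[C@@H:6]([CH:7]=[N:2]1)[N:4]=[N:5]2>>C[C:8]1=[N:2][CH:7]=[CH:6][C@@H](C(=O)C(F)(F)F)C1.[N:4]#[N:5]`

`C[C@H]1C[C@:8]2(C)[N:2]=[CH:7][C@H:6]1[N:4]=[N:5]2>>C[C@H]1C[C:8](C)=[N:2][CH:7]=[CH:6]1.[N:4]#[N:5]`

Taken from left to right as drawn, each of the two reactions is a retro-Diels-Alder loss of dinitrogen from the bridged adduct of an azine and an alkene or allene.

In both reactions the left-hand side is a single bridged molecule with C6 and C8 as its bridgeheads, and C8 carries a methyl group. Three bridges join these two atoms: N2 and C7, linked by a double bond; N4 and N5, also linked by a double bond; and a two-carbon bridge in which a methylene carbon stands on C8 and a substituted ring carbon stands on C6. The right-hand side has two molecules: dinitrogen, made up of N4 and N5, and a six-membered ring of C8, N2, C7, C6, the substituted ring carbon and the methylene carbon. C8-N5 and N4-C6 are lost. N5-N4 rises to a triple bond. C8-N2 rises to a double bond, C6-C7 rises to a double bond, and C7-N2 drops to a single bond.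

The one group that is changed stands on the substituted ring carbon: a trifluoroacetyl group in the trifluoroacetyl member, a methyl group in the methyl member. On the left-hand side this carbon is next to C6, the bridgehead bearing N4, and the methylene carbon separates it from C8. On the right-hand side it is next to C6, a carbon of the C6-C7 double bond, and the methylene carbon separates it from C8, a carbon of the C8-N2 double bond.

The level B3LYP-D3(BJ)/def2-SVP and electronic energy are common to the four reaction energies; a difference of 1.0 kcal/mol or less is too close to call; above that, the lower reaction energy is the more negative or less positive one; either member's reaction energy is a difference between the separate, relaxed molecules of the two sides: right-hand side less left-hand side; reactants and products keep their gas-phase structures, and the solvent model is applied to these in a single-point calculation. In the gas phase, -34.2 kcal/mol is computed as the reaction energy of the trifluoroacetyl member, -31.9 kcal/mol as that of the methyl member; the two differ by 2.3 kcal/mol, with the trifluoroacetyl member the lower. The reaction energies in a conductor-like polarizable continuum model of toluene are -32.9 kcal/mol (the trifluoroacetyl member) and -30.5 kcal/mol (the methyl member); the trifluoroacetyl member's reaction energy is the lower of the two, by 2.4 kcal/mol. On paper, the methyl member's reaction forwards and the trifluoroacetyl member's backwards add up to an exchange, whose energy is the methyl member's reaction energy less the trifluoroacetyl member's. The trifluoroacetyl member's reaction energy shifts by +1.3 kcal/mol between the gas phase and the conductor-like model of toluene; the methyl member's shifts by +1.4 kcal/mol; the difference between the two changes by 0.1 kcal/mol, from +2.3 kcal/mol to +2.4 kcal/mol. From 385 reactions of this class 416 pairs were formed and counted: the median shift of a reaction energy is 1.3 kcal/mol in size, the median change of a difference 0.2 kcal/mol; eight in ten differences change by 0.4 kcal/mol or less; for the 191 pairs that can be ranked in the gas phase, the ranking in the conductor-like model of toluene is the same in 179, reversed in none and too close to call in 12; this pair was itself counted for the class. Given a further pair from this class, take the difference in the conductor-like model of toluene to be its value in the gas phase: within 0.4 kcal/mol of that value eight times out of ten; the ranking is kept in 179 of 191 ranked pairs; a difference changes by 0.2 kcal/mol in the median, a reaction energy on its own shifts by 1.3 kcal/mol: at least twice as much; the 0.4 kcal/mol reflects how the differences scatter, not how accurate the continuum model is. This pair: a change of 0.1 kcal/mol in the difference, within the 0.4 kcal/mol that covers eight pairs in ten; and the trifluoroacetyl member keeps the lower reaction energy from the gas phase to the conductor-like model of toluene.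

How often such an estimate holds was counted on some computed cases of the class; for further cases it may hold less often.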